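I start from the bonds in `c1ccc([NH2+:8][BH3-:1])cc1.[CH2:7]=[O:4]>>c1ccc([NH:8][BH2:1])cc1.[CH3:7][OH:4]`. H8-O4 forms and H1-C7 forms. H8-N8 breaks and B1-H1 breaks. That makes two bonds to make and two to break, and I hold on to those four.

As drawn, from left to right, this step is a transfer of two hydrogens from an amine borane to a carbonyl group.

Now I read the partners one at a time. One partner is `[BH3-:1][NH2+:8]c1ccccc1`. Boron B1 holds H1 and two further hydrogens. Nitrogen N8 holds H8, one further hydrogen and the phenyl ring. B1 and N8 are bonded to each other. The other partner is `[CH2:7]=[O:4]`. Carbon C7 holds two hydrogens and a double bond to O4.

Now the other side of the arrow. In `[BH2:1][NH:8]c1ccccc1`, B1 holds two hydrogens and N8 holds one, and B1 and N8 are still bonded to each other. In `[CH3:7][OH:4]`, C7 holds the former H1 and O4 holds the former H8. So H1 has to leave B1 and end on C7. H8 has to leave N8 and end on O4. C7-O4 drops to a single bond. The phenyl ring stands on N8 on both sides of the arrow, and I leave it alone. That is all the drawing tells me, and I commit to it.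

Now I need energies. I fix the ground rules: energies are given in electronic energy at B3LYP-D3(BJ)/def2-SVP in the gas phase, unless something else is named, and a barrier is counted from the complex of the two partners. For the bonds, charges are IAO charges and bond orders are Wiberg bond orders in the IAO basis.

The path runs in one stage. Where does the transition state lie? The transition state lies at 37% of the stretch of the path in which the bonds change. I turn there to H8 with N8 and O4, and to H1 with B1 and C7. 37% into the stretch of the path in which the bonds change, the electronic energy at B3LYP-D3(BJ)/def2-SVP in the gas phase stands at 6.8 kcal/mol above the complex of the two partners; H8-O4 is 1.41 Å long (bond order 0.26), H1-C7 is 1.41 Å long (0.41), H8-N8 is 1.12 Å long (0.63), B1-H1 is 1.36 Å long (0.54).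

How high is the barrier? Here I get a 6.8 kcal/mol barrier in electronic energy above the complex of the two partners at B3LYP-D3(BJ)/def2-SVP in the gas phase. Beside it stands an 11.3 kcal/mol barrier in electronic energy above the complex of the two partners at ωB97M-V/def2-TZVP//B3LYP-D3(BJ)/def2-SVP in the gas phase.

How far have the bond changes come at the transition state? Judged by how far the bond changes have come at the transition state, 34% on average (under 40% early, over 60% late), the transition state is early; the per cent of the stretch says where it lies on the way, which is another measure.

I go on along the path and turn to the former H1 on C7 and the former H8 on O4. 97% into the stretch of the path in which the bonds change, the electronic energy at B3LYP-D3(BJ)/def2-SVP in the gas phase stands at 18.3 kcal/mol below the complex of the two partners; H8-O4 is 0.97 Å long (bond order 0.81), H1-C7 is 1.11 Å long (0.92), H8-N8 is 1.91 Å long (0.07), B1-H1 is 2.12 Å long (0.04).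

At 97% of that stretch the path is not yet at its end: the energy there lies 7.3 kcal/mol above the minimum at the product end of the path. The step comes out with a reaction energy in electronic energy between the minima at the two ends of the path at B3LYP-D3(BJ)/def2-SVP in the gas phase that comes to -25.6 kcal/mol.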